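In the acyl azide `O=[C:8]([N:3]=[N+:6]=[N-:7])[c:2]1ccncc1`, the carbonyl carbon C8 carries three neighbours: its oxygen, the ring carbon C2 and the azide nitrogen N3. The ring is a six-membered pyridine ring, and its nitrogen stands para to C2. The azide chain runs N3, N6, N7, drawn with double bonds between its nitrogens, a formal positive charge on N6 and a formal negative charge on N7. The whole step is drawn as `O=[C:8]([N:3]=[N+:6]=[N-:7])[c:2]1ccncc1>>[N:7]#[N:6].O=[C:8]=[N:3][c:2]1ccncc1`.

Read across the arrow, the structures give two products: dinitrogen `[N:7]#[N:6]`, built from N6 and N7, and the isocyanate `O=[C:8]=[N:3][c:2]1ccncc1`, in which N3 stands between C8 and the ring. Every atom of the azide ends up in one of these two products, and nothing is added from outside. The ring has changed its point of attachment: C2 is bonded to C8 on the left of the arrow and to N3 on the right. The group that moves is thus the whole pyridine ring, held through C2 on both sides. Two bonds break, C2-C8 and N3-N6, and one forms, C2-N3. C8 stays bonded to its oxygen and to N3, and C8-N3 rises to a double bond. N6-N7, drawn double in the azide, is drawn triple in dinitrogen. The drawing names the bonds that change; it gives neither how far each has changed at the saddle point nor the energy of that point.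

No structure was relaxed in a solvent: each number there rests on single points at the gas-phase geometries and is set against the gas phase; energies are electronic, at B3LYP-D3(BJ)/def2-SVP, the barrier counted from the minimum at the reactant end of the path; 0.5 kcal/mol or less counts as about the same. For this step the calculation gives a barrier of 40.9 kcal/mol in the gas phase. The bond from C8 to oxygen is drawn double on both sides of the arrow. With the conductor-like model, acetonitrile lowers the barrier by 2.1 kcal/mol; toluene lowers it by 1.2 kcal/mol. The ring is drawn with the same six atoms on both sides of the arrow. With SMD, acetonitrile lowers the barrier by 1.6 kcal/mol; toluene lowers it by 0.6 kcal/mol. The two continuum models part most for toluene: SMD gives a barrier 0.6 kcal/mol higher than the conductor-like model. By charge is meant the IAO charge. The labelled atoms are the ring carbon C2, the carbonyl carbon C8 and the three azide nitrogens N3, N6 and N7; at them C2-N3 forms, C2-C8 and N3-N6 break, C8-N3 rises to a double bond, and N6-N7 becomes the triple bond of dinitrogen. Signs aside, the labelled atoms bear 0.36 e less charge at the transition state than at the reactant end of the path. In every 100 steps computed alike whose labelled atoms bear over 0.10 e less charge, signs aside, at the transition state, acetonitrile in the conductor-like model lowers the barrier in 31, raises it in 31 and leaves it about the same in 38: this step belongs to the 31 with the lower barrier; in SMD acetonitrile lowers this step's barrier. On the same geometries the more reliable ωB97M-V/def2-TZVP gives this step a gas-phase barrier of 31.7 kcal/mol.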